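Question: how high is the barrier of the step below, and which different numbers can stand for that one saddle point?

The step is drawn as `CO[C@@H:9]1[C:4](=O)[CH:7]=[C:6]1c1ccccc1F>>CO/[CH:9]=[C:6](/c1ccccc1F)[CH:7]=[C:4]=O`. The reactant contains a four-membered ring of carbon atoms. Around that ring, C9 carries a methoxy group and one hydrogen, C4 is a carbonyl carbon, C7 carries one hydrogen, and C6 carries a phenyl ring with fluorine on the carbon next to the point of attachment. C6 and C7 share the double bond of the ring, and C4-C9 joins the carbonyl carbon to the carbon with the methoxy group.

Reading across the arrow, one bond breaks: C4-C9. The ring is gone on the right, and a chain runs from C9 through C6 and C7 to C4, with the oxygen still on C4. C4-C7 rises to a double bond, C6-C9 rises to a double bond, and C7-C6 drops to a single bond. As drawn, from left to right, this step is an electrocyclic ring opening of a cyclobutenone to a vinylketene.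

Three questions arise from this drawing. How high does the saddle point stand above the reactant? How far does that figure move when the energy comes from another method on the same geometries? And where, in energy, does the step end?

A word on the terms: unless something else is named, an energy here is an electronic energy at ωB97M-V/def2-TZVP on geometries from B3LYP-D3(BJ)/def2-SVP in the gas phase, and a barrier is counted from the reactant at its lowest located minimum. For this saddle point the calculation gives a barrier of 38.9 kcal/mol in electronic energy above the reactant at its lowest located minimum at ωB97M-V/def2-TZVP//B3LYP-D3(BJ)/def2-SVP in the gas phase.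

The geometries can now stay as they are while the energy method changes. Set side by side, the barrier in electronic energy above the reactant at its lowest located minimum in the gas phase, always with the saddle point and the minima on both sides as optimised at B3LYP-D3(BJ)/def2-SVP, comes to 34.5 kcal/mol at B3LYP-D3(BJ)/def2-SVP, 38.0 kcal/mol at M06-2X/6-311+G(d,p), 39.1 kcal/mol at M06-2X/6-31G(d), 39.6 kcal/mol at ωB97X-D/6-311+G(d,p) and 38.9 kcal/mol at ωB97M-V/def2-TZVP. Each of these figures can also be read as a shift against the method of the geometries. For the first of three such shifts, in electronic energy in the gas phase, the change from B3LYP-D3(BJ)/def2-SVP to M06-2X/6-311+G(d,p)//B3LYP-D3(BJ)/def2-SVP raises the barrier, counted from the reactant at its lowest located minimum, by 3.5 kcal/mol. Second, in electronic energy in the gas phase, the change from B3LYP-D3(BJ)/def2-SVP to M06-2X/6-31G(d)//B3LYP-D3(BJ)/def2-SVP raises the barrier, counted from the reactant at its lowest located minimum, by 4.6 kcal/mol. Third, in electronic energy in the gas phase, the change from B3LYP-D3(BJ)/def2-SVP to ωB97X-D/6-311+G(d,p)//B3LYP-D3(BJ)/def2-SVP raises the barrier, counted from the reactant at its lowest located minimum, by 5.1 kcal/mol.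

What remains is the end of the path, the structure on the right of the arrow. The step has a 4.3 kcal/mol reaction energy in electronic energy between the minima at the two ends of the path at B3LYP-D3(BJ)/def2-SVP in the gas phase. It also has a 5.8 kcal/mol reaction energy in electronic energy between the minima at the two ends of the path at ωB97M-V/def2-TZVP//B3LYP-D3(BJ)/def2-SVP in the gas phase.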